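We begin where the forecaster began, with the step drawn on the board: `FC(F)[CH2:1][OH:8].C/[N:7]=[CH:9]/c1ccc(Cl)cc1>>FC(F)[CH:1]=[O:8].C[NH:7][CH2:9]c1ccc(Cl)cc1`.

The forecaster pictured both hydrogens moving in one concerted event. H1 would travel from C1 to C9 as a hydride. H8 would travel from O8 to N7 as a proton. As drawn, from left to right, this step is an uncatalysed transfer of two hydrogens from an alcohol to an imine. Partner A is `[OH:8][CH2:1]C(F)F`, which bears C1, H1, H8 and O8, and partner B is `C/[N:7]=[CH:9]/c1ccc(Cl)cc1`, which bears N7 and C9.

Let us read the drawing slowly. C1 carries H1, O8 and the difluoromethyl group, and O8 carries H8. N7 carries the methyl group and C9 carries the chlorophenyl ring, with a double bond between N7 and C9. Two bonds form, H1-C9 and H8-N7, and two break, H1-C1 and O8-H8. C1-O8 rises to a double bond, and C9-N7 drops to a single bond.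

Now we follow the forecaster's argument on the barrier. The forecaster reasoned that the difluoromethyl group on C1 would make H1 a poorer hydride donor. It reasoned that the same group should also destabilize the developing carbonyl. The forecaster judged the imine an ordinary acceptor. It reasoned that the chlorophenyl ring on C9 would be only mildly withdrawing, and that the methyl on N7 would be weakly donating. A more acidic hydroxyl hydrogen should help the proton half slightly, but the forecaster argued that hydride motion would dominate the barrier. The forecaster reasoned that no catalyst or polar medium would be there to stabilize the charge separation of a hydride shift, and that the barrier would pay for this.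

The same reasoning went on to the saddle point. The forecaster expected the hydride transfer to be about midway there. It expected the proton to be somewhat ahead of the hydride, with H8-N7 well on its way. The forecaster judged the whole step to be close to thermoneutral, and it concluded that the transition state should sit centrally between reactant and product.

Now we let the calculation speak, and we start with the distances. At C1 the calculation has an H1-C1 distance of 1.11 Å at the reactant end of the path, and then an H1-C1 distance of 1.29 Å at the transition state. The forecast of 1.35 Å for H1-C1 came out 0.06 Å too long, which counts as a hit.

We move across to the nitrogen. At N7 the optimised structure has an H8-N7 distance of 1.08 Å. The forecast of 1.25 Å for H8-N7 came out 0.17 Å too long.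

Two distances remain on our list. At O8 we have an O8-H8 distance of 0.99 Å at the reactant end of the path, and then an O8-H8 distance of 1.55 Å at the transition state. At C9 the computed geometry gives an H1-C9 distance of 1.52 Å, and then an H1-C9 distance of 1.11 Å at the product end of the path.

Distances alone leave us asking how far each bond has come, so we add a second measure. Bond orders are Wiberg bond orders in the IAO basis and charges are IAO charges, at B3LYP-D3(BJ)/def2-SVP. H1-C1 has made 40% of its change in bond order at the transition state, and H8-N7 has made 76% of its change in bond order. O8-H8 has made 78% of its change in bond order, and H1-C9 has made 36% of its change in bond order. Alongside these come a C1-O8 bond order of 1.36 and a C9-N7 bond order of 1.34. The four forming and breaking bonds have made 58% of their change in bond order on average. The calculation assigns this structure a synchronicity of 0.78 at the transition state. The blind forecast that the transition state would be central holds: the transition state is central.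

What about the course of the path itself? The path has a single stage, and along the path H8-N7 changes before H1-C1.

We can also follow the charge on the two travelling hydrogens. We pass from H1 with a charge of 0.11 e at the reactant end of the path to H1 with a charge of 0.07 e at the transition state. For the other one we pass from H8 with a charge of 0.31 e at the reactant end of the path to H8 with a charge of 0.27 e at the transition state.

That leaves the energies, and we take them slowly. The level is ωB97X-D/def2-TZVP//B3LYP-D3(BJ)/def2-SVP in the gas phase, the energies are given in electronic energy and a barrier is counted from the complex of the two partners, unless something else is named.

For the frontier orbitals we write down the HOMO of partner A at -7.9 eV at B3LYP-D3(BJ)/def2-SVP and the LUMO of partner B at -1.5 eV at B3LYP-D3(BJ)/def2-SVP. Across the two partners, the gap from the HOMO of partner A to the LUMO of partner B at B3LYP-D3(BJ)/def2-SVP, 6.4 eV, is smaller than the gap from the HOMO of partner B to the LUMO of partner A at B3LYP-D3(BJ)/def2-SVP, 7.5 eV.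

What does it cost to bend each partner into the saddle-point shape? The electronic distortion energy of partner A at B3LYP-D3(BJ)/def2-SVP in the gas phase, 89.7 kcal/mol, is larger than that of partner B, 11.3 kcal/mol.

Against this cost we set an electronic interaction energy of -80.7 kcal/mol between the two distorted partners at the transition state at B3LYP-D3(BJ)/def2-SVP in the gas phase.

The 89.7 kcal/mol of electronic energy to distort partner A, the 11.3 kcal/mol of electronic energy to distort partner B and the electronic interaction energy of -80.7 kcal/mol between them add up to the barrier of 20.3 kcal/mol in electronic energy above the separated molecules at B3LYP-D3(BJ)/def2-SVP in the gas phase.

The two ends of the path are separated by an 8.9 kcal/mol reaction energy at ωB97X-D/def2-TZVP//B3LYP-D3(BJ)/def2-SVP in the gas phase, in electronic energy, between the minima at the two ends of the path. At this level and between these minima, the step comes out more uphill than the forecaster's guess of close to thermoneutral.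

The last entry on the board is the climb we came for, a 37.7 kcal/mol barrier at ωB97X-D/def2-TZVP//B3LYP-D3(BJ)/def2-SVP in the gas phase, in electronic energy, above the complex of the two partners. The blind forecast of 38.0 kcal/mol for the barrier in electronic energy above the complex of the two partners at ωB97X-D/def2-TZVP//B3LYP-D3(BJ)/def2-SVP in the gas phase came out 0.3 kcal/mol too high, which counts as a hit.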